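What bonds have to be made and broken in `C[C:3](=O)[C:4](C)(C)[CH2:1]N>>C[C:4](C)=[CH:1]N.C[CH:3]=O`? C3-H1 forms, C1-H1 breaks and C4-C3 breaks, and C4-C1 rises to a double bond. So H1 leaves C1 and ends on C3, the carbonyl carbon, while C4, with its two methyl groups, parts from C3 and stays joined to C1, which keeps its amino group. One molecule becomes two.

Before trusting any number for this, a sceptic asks what the number stands on. At the saddle point the reacting atoms form a ring of four atoms, and that saddle point, like the minima on both sides, was optimised at B3LYP-D3(BJ)/def2-SVP. Every other level used here is a single point on those structures. How high is the barrier of this step? What energy lies between the two ends of the path? And how far do these numbers differ from one level to another?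

What follows is electronic energy at B3LYP-D3(BJ)/def2-SVP in the gas phase wherever nothing else is named, with each barrier counted from the minimum at the reactant end of the path. The step carries a barrier of 60.8 kcal/mol in electronic energy above the minimum at the reactant end of the path at B3LYP-D3(BJ)/def2-SVP in the gas phase. Its two ends are separated by a reaction energy in electronic energy between the minima at the two ends of the path at B3LYP-D3(BJ)/def2-SVP in the gas phase that comes to 16.7 kcal/mol.

Three other levels remain to be asked, one at a time. What does the first of them give for the barrier? The step shows a barrier of 60.9 kcal/mol in electronic energy above the minimum at the reactant end of the path at B3LYP/def2-SVP//B3LYP-D3(BJ)/def2-SVP in the gas phase. For the ends of the path the calculation has a reaction energy in electronic energy between the minima at the two ends of the path at B3LYP/def2-SVP//B3LYP-D3(BJ)/def2-SVP in the gas phase that comes to 14.9 kcal/mol. What is the dispersion term's own share in the barrier? At B3LYP-D3(BJ)/def2-SVP, in electronic energy, the D3(BJ) dispersion term moves the barrier, counted from the minimum at the reactant end of the path, by 0.0 kcal/mol, which counts as about the same.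

The second level has its turn next. What does the barrier come to? This step now shows a barrier of 65.6 kcal/mol in electronic energy above the minimum at the reactant end of the path at M06-2X/def2-TZVP//B3LYP-D3(BJ)/def2-SVP in the gas phase. And the ends of the path? Between them lies a reaction energy in electronic energy between the minima at the two ends of the path at M06-2X/def2-TZVP//B3LYP-D3(BJ)/def2-SVP in the gas phase that comes to 19.0 kcal/mol. How large is the shift against the level of the optimisation? In electronic energy in the gas phase, the change from B3LYP-D3(BJ)/def2-SVP to M06-2X/def2-TZVP//B3LYP-D3(BJ)/def2-SVP raises the barrier, counted from the minimum at the reactant end of the path, by 4.7 kcal/mol.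

One more level remains to be asked. What barrier does it give? The step here shows a barrier of 65.5 kcal/mol in electronic energy above the minimum at the reactant end of the path at ωB97M-V/def2-TZVP//B3LYP-D3(BJ)/def2-SVP in the gas phase. What of the two ends? They are separated by a reaction energy in electronic energy between the minima at the two ends of the path at ωB97M-V/def2-TZVP//B3LYP-D3(BJ)/def2-SVP in the gas phase that comes to 19.9 kcal/mol. And the shift against the level of the optimisation? In electronic energy in the gas phase, the change from B3LYP-D3(BJ)/def2-SVP to ωB97M-V/def2-TZVP//B3LYP-D3(BJ)/def2-SVP raises the barrier, counted from the minimum at the reactant end of the path, by 4.6 kcal/mol.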